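The reactant end of the path holds two partners, nitrous oxide and an aryl alkyne, each with all of its drawn bonds intact. The reaction as drawn is `[N-:9]=[N+:5]=[O:3].FC(F)(F)c1ccc([C:1]#[CH:2])cc1>>FC(F)(F)c1ccc(-[c:1]2[n:9][n:5][o:3][cH:2]2)cc1`. As drawn, from left to right, this step is a 1,3-dipolar cycloaddition of nitrous oxide to an alkyne.

Nitrous oxide is a chain of three atoms. N5 is the central atom and carries the formal positive charge, N9 at one terminus carries the formal negative charge, and O3 at the other terminus is formally neutral. In the alkyne, C1 and C2 are the two carbons of the triple bond. C2 bears the hydrogen, and C1 bears the benzene ring, whose opposite ring carbon holds the trifluoromethyl group.

Two bonds must form, and the labels name them: O3-C2 and N9-C1. As drawn, the oxygen goes to the hydrogen-bearing carbon and the terminal nitrogen goes to the ring-bearing carbon. The drawn product holds a five-membered ring. Its members, in sequence, are C1, N9, N5, O3 and C2. The links O3-N5, N5-N9 and C2-C1 all stand in that ring as drawn. The benzene ring and the trifluoromethyl group stand outside these drawn changes.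

The drawing leaves open how high the path climbs and where on it the transition state lies. For that the calculation has to speak, and two conventions apply to all that comes next. Unless something else is named, an energy here is an electronic energy at B3LYP-D3(BJ)/def2-SVP in the gas phase and a barrier is counted from the complex of the two partners. Charges are IAO charges and bond orders are Wiberg bond orders in the IAO basis.

The atoms to look at on the climb are O3 with C2 and N9 with C1. In the calculation, the point at 27% of the stretch of the path in which the bonds change has an electronic energy at B3LYP-D3(BJ)/def2-SVP in the gas phase of 27.9 kcal/mol above the complex of the two partners, with 2.16 Å for O3-C2 (bond order 0.23), 2.15 Å for N9-C1 (0.27).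

Where does the transition state lie? The transition state is reached at 33% of the stretch of the path in which the bonds change.

What height does the path reach at that point? The calculation finds a barrier of 28.5 kcal/mol in electronic energy above the complex of the two partners at B3LYP-D3(BJ)/def2-SVP in the gas phase. Beside that figure stands a barrier of 32.4 kcal/mol in electronic energy above the complex of the two partners at ωB97M-V/def2-TZVP//B3LYP-D3(BJ)/def2-SVP in the gas phase.

How far have the forming bonds changed by then? At the transition state the two forming bonds stand, on average, at 27% of their change in bond order; under 40% counts as early and over 60% as late, so it is early; the per cent of the stretch measures something else, the place on the way. The path runs in one stage.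

On the far side of the saddle point, the pairs to look at are again those of O3-C2 and N9-C1. On the computed path, the point at 77% of the stretch of the path in which the bonds change has an electronic energy at B3LYP-D3(BJ)/def2-SVP in the gas phase of 5.5 kcal/mol below the complex of the two partners, with 1.64 Å for O3-C2 (bond order 0.87), 1.63 Å for N9-C1 (0.94). At 77% of that stretch the path is not yet at its end: the energy there lies 35.0 kcal/mol above the minimum at the product end of the path. The calculation gives a reaction energy of -40.5 kcal/mol in electronic energy between the minima at the two ends of the path at B3LYP-D3(BJ)/def2-SVP in the gas phase.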